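`COC(=O)[C:2]([C:4](C1CCC1)=[CH2:7])=[N+:1]=[N-:9]`

How high is the barrier of the step below, and which number does "the barrier" mean? The methyl ester group sits on C2, and C2 also carries the diazo group, with N1 bound to it and N9 at the end. Next to C2 stands C4, which bears a cyclobutyl group and a double bond to the methylene end C7. The step as drawn is `COC(=O)[C:2]([C:4](C1CCC1)=[CH2:7])=[N+:1]=[N-:9]>>COC(=O)[C:2]1=[C:4](C2CCC2)[CH2:7][N:9]=[N:1]1`.

As drawn, from left to right, this step is a 1,5-electrocyclisation of a vinyldiazo compound to a 3H-pyrazole.

C7-N9 forms, C4-C2 rises to a double bond, and C7-C4 and C2-N1 drop to single bonds. The ring of the product has five atoms.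

The forecaster reasoned that the climb should be the cost of bending the diazo group out of line and bringing the two chain ends together. It reasoned that the ester group would be the main brake, since it should stabilise the reactant through conjugation that the transition state would lose. The forecaster judged that the cyclobutyl group should change little. It also thought that the unsubstituted methylene end would offer no obstacle to the nitrogen. The forecaster expected the step to release energy, with a new bond and a stable azo linkage replacing the energy-rich diazo function. It expected the lost ester conjugation to temper that gain.

The answer needs a convention: the level is ωB97M-V/def2-TZVP//B3LYP-D3(BJ)/def2-SVP in the gas phase and the energies are given in electronic energy, unless something else is named; a barrier is counted from the reactant at its lowest located minimum. Starting from the bare electronic energy, the calculation gives a 27.3 kcal/mol barrier in electronic energy above the reactant at its lowest located minimum at ωB97M-V/def2-TZVP//B3LYP-D3(BJ)/def2-SVP in the gas phase. The blind forecast of 22.0 kcal/mol for the barrier in electronic energy above the reactant at its lowest located minimum at ωB97M-V/def2-TZVP//B3LYP-D3(BJ)/def2-SVP in the gas phase lies 5.3 kcal/mol under the calculated value.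

Zero-point energy is the vibrational energy that a molecule keeps even in its lowest state. With this term the climb comes out as a 26.2 kcal/mol barrier in electronic energy with zero-point energy above the reactant at its lowest located minimum at ωB97M-V/def2-TZVP//B3LYP-D3(BJ)/def2-SVP in the gas phase. The next kind of energy brings a 25.7 kcal/mol barrier in enthalpy above the reactant at its lowest located minimum at ωB97M-V/def2-TZVP//B3LYP-D3(BJ)/def2-SVP in the gas phase. Harmonic vibrations then yield a 26.9 kcal/mol barrier in free energy (harmonic, 1 atm) above the reactant at its lowest located minimum at ωB97M-V/def2-TZVP//B3LYP-D3(BJ)/def2-SVP in the gas phase. The treatment of the low modes comes next, with a 26.7 kcal/mol barrier in free energy (low modes after Grimme, 1 atm) above the reactant at its lowest located minimum at ωB97M-V/def2-TZVP//B3LYP-D3(BJ)/def2-SVP in the gas phase. For the other standard state, the harmonic treatment has a 26.9 kcal/mol barrier in free energy (harmonic, 1 M) above the reactant at its lowest located minimum at ωB97M-V/def2-TZVP//B3LYP-D3(BJ)/def2-SVP in the gas phase. The Grimme treatment at that standard state has a 26.7 kcal/mol barrier in free energy (low modes after Grimme, 1 M) above the reactant at its lowest located minimum at ωB97M-V/def2-TZVP//B3LYP-D3(BJ)/def2-SVP in the gas phase.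

Where does the step lead? The path has a -10.3 kcal/mol reaction energy in electronic energy between the minima at the two ends of the path at ωB97M-V/def2-TZVP//B3LYP-D3(BJ)/def2-SVP in the gas phase. Its geometry level has a -4.2 kcal/mol reaction energy in electronic energy between the minima at the two ends of the path at B3LYP-D3(BJ)/def2-SVP in the gas phase. The two sides show a -10.5 kcal/mol reaction energy in electronic energy between the separate, relaxed molecules of the two sides at ωB97M-V/def2-TZVP//B3LYP-D3(BJ)/def2-SVP in the gas phase. The blind forecast of -26.0 kcal/mol for the reaction energy in electronic energy between the separate, relaxed molecules of the two sides at ωB97M-V/def2-TZVP//B3LYP-D3(BJ)/def2-SVP in the gas phase lies 15.5 kcal/mol under the calculated value.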